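In `CC/[CH:6]=[CH:1]/[CH:4]=[O:2]` an ethyl group stands on C6, at one end of the carbon-carbon double bond, and the aldehyde group lies at the other end, with C1 between C6 and the carbonyl carbon C4. In `CCO[CH:7]=[CH2:5]` an ethoxy group stands on C7, and C5 is a methylene end. The step as drawn is `CC/[CH:6]=[CH:1]/[CH:4]=[O:2].CCO[CH:7]=[CH2:5]>>CCO[C@@H:7]1[O:2][CH:4]=[CH:1][C@@H:6](CC)[CH2:5]1`. As drawn, from left to right, this step is a hetero-Diels-Alder reaction of a heterodiene with an alkene.

Two bonds form. C6-C5 forms, joining the carbon with the ethyl group to the methylene end, and O2-C7 forms, joining the carbonyl oxygen to the carbon with the ethoxy group. C1-C4 rises to a double bond. C6-C1 drops to a single bond, C4-O2 drops to a single bond, and C5-C7 drops to a single bond. The product is a six-membered ring in which O2 stands between C4 and C7, C7 keeps the ethoxy group and C6 keeps the ethyl group.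

At the saddle point the reacting atoms form a ring of six atoms, and the transition state is exo, with ethoxy as the reference group. This saddle point and the minima on both sides were optimised at B3LYP-D3(BJ)/def2-SVP in gas phase; every other level discussed here is a single point on those geometries. How high is the barrier at the geometry's own level? What does each of the other levels do to it? And what becomes of the reaction energy?

What follows is electronic energy at B3LYP-D3(BJ)/def2-SVP in the gas phase, with each barrier counted from the separated molecules, wherever nothing else is named. The shifts come ahead of the barriers themselves. In electronic energy in the gas phase, the change from B3LYP-D3(BJ)/def2-SVP to M06-2X/6-311+G(d,p)//B3LYP-D3(BJ)/def2-SVP raises the barrier, counted from the separated molecules, by 5.4 kcal/mol. For the second single-point level, in electronic energy in the gas phase, the change from B3LYP-D3(BJ)/def2-SVP to PBE0-D3(BJ)/def2-SVP//B3LYP-D3(BJ)/def2-SVP lowers the barrier, counted from the separated molecules, by 1.5 kcal/mol.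

What, then, are the barriers themselves? With the saddle point and the minima on both sides kept as optimised at B3LYP-D3(BJ)/def2-SVP, the barrier in electronic energy above the separated molecules in the gas phase comes to 13.6 kcal/mol at B3LYP-D3(BJ)/def2-SVP, 19.0 kcal/mol at M06-2X/6-311+G(d,p) and 12.1 kcal/mol at PBE0-D3(BJ)/def2-SVP. These calculations do not show which level is the right one for this saddle point.

The two sides of the step can also be compared at each of the three levels, from the separated reactants to `CCO[C@H]1C[C@H](CC)C=CO1`. The geometry's own level arrives at a reaction energy that comes to -31.5 kcal/mol in electronic energy between the separate, relaxed molecules of the two sides at B3LYP-D3(BJ)/def2-SVP in the gas phase. The first single-point level gives a reaction energy that comes to -33.0 kcal/mol in electronic energy between the separate, relaxed molecules of the two sides at M06-2X/6-311+G(d,p)//B3LYP-D3(BJ)/def2-SVP in the gas phase. Next comes a reaction energy that comes to -40.0 kcal/mol in electronic energy between the separate, relaxed molecules of the two sides at PBE0-D3(BJ)/def2-SVP//B3LYP-D3(BJ)/def2-SVP in the gas phase.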